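Student: How far apart do two kinds of calculation put the barrier of this step, and what do I allow for on the next step of its class?

Tutor: Let us start from the drawing, `[N-]=[N+]=[CH:9][C:2](N)=[O:8]>>[N-]=[N+]=[C:9]=[C:2](N)[OH:8]`. C9 is the carbon end of a diazo group: it bears a chain of two nitrogen atoms, with a positive charge drawn on the inner one and a negative charge on the outer one, and it also bears H9 and a bond to C2. C2 is a carbonyl carbon: it bears O8 by a double bond and an amino group. The reactant, `[N-]=[N+]=CC(N)=O`, is diazoacetamide.

What changes in this step is this: a hydrogen-oxygen bond forms, a carbon-hydrogen bond breaks, a carbon-carbon single bond becomes a double bond and a carbon-oxygen double bond becomes a single bond; the class of this step holds steps that start from one molecule, taken from two public data sets and computed anew, that share one pattern of such changes with it. Membership goes by the changing bonds and by which of them share an atom, not by what else the molecule bears; the largest member has 9 non-hydrogen atoms.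

Now put the labels on those changes. O8 stands two bonds from C9, by way of C2, and H9 passes between these two atoms within one molecule. C9-H9 breaks and O8-H9 forms in the same step. C2-C9 rises to a double bond, and C2-O8 drops to a single bond. At the saddle point C9, H9, O8 and C2 form a ring of four atoms. What is new in the product, `[N-]=[N+]=[C:9]=[C:2](N)[OH:8]`, is a hydroxyl group on C2, made of O8 and H9, beside the amino group there, and C9, double-bonded to C2, bears the two nitrogen atoms and no hydrogen.

Electronic energies in the gas phase, barriers from the minimum at the reactant end of the path; both levels on geometries from B3LYP-D3(BJ)/def2-SVP. This step's barrier is 50.5 kcal/mol at B3LYP-D3(BJ)/def2-SVP and 54.0 kcal/mol at ωB97M-V/def2-TZVP: it moves by +3.5 kcal/mol. The class's own record, 164 steps computed alike: a median move of +0.8 kcal/mol, eight of ten from -0.1 kcal/mol to +2.1 kcal/mol: this step lies over the upper end of that span. Here the allowance outweighs the class's median move, +0.8 kcal/mol; take the barrier at B3LYP-D3(BJ)/def2-SVP of a next step computed alike and add the median of its class; the barrier at ωB97M-V/def2-TZVP should lie within 1.3 kcal/mol of that: it held in eight of ten or more of these steps. With nothing added this step's barriers at B3LYP-D3(BJ)/def2-SVP and at ωB97M-V/def2-TZVP lie 3.5 kcal/mol apart; adding the median gives 51.3 kcal/mol and leaves 2.7 kcal/mol: outside the allowance. This step belongs to the 164 steps counted.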